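`c1ccc([CH:6]=[N+:7]=[N-:2])cc1.c1cc(C[C:9]#[CH:5])co1`

Five reacting atoms, C6, N7, N2, C5 and C9, form a ring at the saddle point of the step `c1ccc([CH:6]=[N+:7]=[N-:2])cc1.c1cc(C[C:9]#[CH:5])co1>>c1ccc([C@H:6]2[N:7]=[N:2][CH:5]=[C:9]2Cc2ccoc2)cc1`. As drawn, from left to right, this step is a 1,3-dipolar cycloaddition of a diazo compound to an alkyne.

The structures show what has to change. In `[N-:2]=[N+:7]=[CH:6]c1ccccc1`, C6 carries the phenyl group and a hydrogen and is joined to N7, with N2 at the end of the chain. In `[CH:5]#[C:9]Cc1ccoc1`, C5 is the hydrogen-bearing end of the triple bond, and C9 carries the methylene link to the furan ring. Two bonds form, C6-C9 and N2-C5, and these close the ring of the product. C6-N7 drops to a single bond. C9-C5, drawn triple on the left, is drawn double on the right.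

How high is the saddle point, and how far does that number differ from level to level? Does the reaction energy differ as well? The saddle point and the minima on both sides were optimised at B3LYP-D3(BJ)/def2-SVP, and every other level here is a single point on those geometries. The level is B3LYP-D3(BJ)/def2-SVP in the gas phase, the energies are given in electronic energy and a barrier is counted from the separated molecules, unless something else is named.

Take the dispersion term on its own: at B3LYP-D3(BJ)/def2-SVP, in electronic energy, the D3(BJ) dispersion term lowers the barrier, counted from the separated molecules, by 12.8 kcal/mol. In the next case only the basis set is exchanged: in electronic energy in the gas phase, the change from B3LYP-D3(BJ)/def2-SVP to B3LYP-D3(BJ)/6-31G(d)//B3LYP-D3(BJ)/def2-SVP lowers the barrier, counted from the separated molecules, by 2.0 kcal/mol. Then the functional is exchanged and the basis set stays: in electronic energy in the gas phase, the change from B3LYP-D3(BJ)/def2-SVP to PBE0-D3(BJ)/def2-SVP//B3LYP-D3(BJ)/def2-SVP moves the barrier, counted from the separated molecules, by 0.2 kcal/mol: the two values count as about the same. Functional and basis set both differ in the next case: in electronic energy in the gas phase, the change from B3LYP-D3(BJ)/def2-SVP to PBE0-D3(BJ)/def2-TZVP//B3LYP-D3(BJ)/def2-SVP raises the barrier, counted from the separated molecules, by 2.6 kcal/mol. The final level also differs in both: in electronic energy in the gas phase, the change from B3LYP-D3(BJ)/def2-SVP to ωB97X-D/6-311+G(d,p)//B3LYP-D3(BJ)/def2-SVP raises the barrier, counted from the separated molecules, by 3.8 kcal/mol.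

What, then, is the height of the saddle point at each level? In the calculation, with the saddle point and the minima on both sides kept as optimised at B3LYP-D3(BJ)/def2-SVP, the barrier in electronic energy above the separated molecules in the gas phase comes to 12.0 kcal/mol at B3LYP-D3(BJ)/def2-SVP, 24.8 kcal/mol at B3LYP/def2-SVP, 10.0 kcal/mol at B3LYP-D3(BJ)/6-31G(d), 11.8 kcal/mol at PBE0-D3(BJ)/def2-SVP, 14.6 kcal/mol at PBE0-D3(BJ)/def2-TZVP and 15.8 kcal/mol at ωB97X-D/6-311+G(d,p).

Now the two ends of the step, the separated reactants and `C1=C(Cc2ccoc2)[C@@H](c2ccccc2)N=N1`. The calculation gives a -51.5 kcal/mol reaction energy between the separate, relaxed molecules of the two sides, in electronic energy at B3LYP-D3(BJ)/def2-SVP in the gas phase, beside a -42.1 kcal/mol reaction energy between the separate, relaxed molecules of the two sides, in electronic energy at B3LYP/def2-SVP//B3LYP-D3(BJ)/def2-SVP in the gas phase. Next stand a -56.2 kcal/mol reaction energy between the separate, relaxed molecules of the two sides, in electronic energy at B3LYP-D3(BJ)/6-31G(d)//B3LYP-D3(BJ)/def2-SVP in the gas phase and a -59.9 kcal/mol reaction energy between the separate, relaxed molecules of the two sides, in electronic energy at PBE0-D3(BJ)/def2-SVP//B3LYP-D3(BJ)/def2-SVP in the gas phase. The remaining two levels give a -56.4 kcal/mol reaction energy between the separate, relaxed molecules of the two sides, in electronic energy at PBE0-D3(BJ)/def2-TZVP//B3LYP-D3(BJ)/def2-SVP in the gas phase and a -56.2 kcal/mol reaction energy between the separate, relaxed molecules of the two sides, in electronic energy at ωB97X-D/6-311+G(d,p)//B3LYP-D3(BJ)/def2-SVP in the gas phase.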